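The bonds to be made and broken, named by their atom labels, are read off the reaction `COC[C:4](=[O:7])[N-:6][N+:2]#[C:3]c1ccccc1>>COC[c:4]1[o:7][c:3](-c2ccccc2)[n:2][n:6]1`. The step drawn here, read from left to right, is a ring closure of an N-acyl nitrile imine to a 1,3,4-oxadiazole. C3-O7 is the one bond to be made, and it closes the ring; no pair of atoms bonded on the left side comes apart on the right. The left side is a single open-chain molecule, and the right side is its isomer, a five-membered ring of one oxygen, two nitrogens and two carbons. On the left, N6 bears a formal negative charge and N2 a formal positive charge, and the right side carries neither. N2 is tied to C3 by a triple bond on the left, and O7 is the carbonyl oxygen on C4. In a drawing of the ring with localised double bonds, C4-O7 drops to a single bond, N6-C4 rises to a double bond, and C3-N2 drops from triple to double. The new bond joins O7 to the carbon that carries the phenyl group. C4, the other ring carbon bonded to O7, carries a methoxymethyl group, a methylene bearing a methoxy group. For both reaction energies the reactant side's energy is taken off the product side's: a difference between the reactant and the product, each at its lowest located minimum; throughout this class one molecule becomes another; energies, geometries and harmonic frequencies alike come from B3LYP-D3(BJ)/def2-SVP, gas phase. This step's reaction energy: -31.6 kcal/mol in electronic energy, -29.7 kcal/mol with zero-point energy; the correction is +1.9 kcal/mol. Zero-point energy is what vibrations hold even at absolute zero; the number of molecules stays the same, so no free motion is traded for vibration: the correction comes from vibrations that have grown stiffer or softer. Over 14,077 computed steps of every class in which one molecule becomes another (up to 26 non-hydrogen atoms), the correction has a median of 0.0 kcal/mol, and four in five lie between -0.9 kcal/mol and +1.8 kcal/mol; without a class to go by, the estimate is the electronic reaction energy itself, give or take 1.8 kcal/mol. Among 134 counted steps of this class the median correction is +1.6 kcal/mol; +1.5 kcal/mol to +1.9 kcal/mol holds four in five; the step told here stands at the upper end of that range. The class's rule gives a further step's reaction energy with zero-point energy as its electronic reaction energy plus 1.6 kcal/mol, give or take 0.3 kcal/mol, that range's farthest reach from its median; the two margins come from how far the corrections scatter; the error of the level itself is in neither. On this step the coarser rule adds nothing: -31.6 kcal/mol against -29.7 kcal/mol computed, 1.9 kcal/mol apart, outside the coarser rule's margin of 1.8 kcal/mol. With the class known, -31.6 kcal/mol plus 1.6 kcal/mol comes to -30.0 kcal/mol, which leaves 0.3 kcal/mol to the computed -29.7 kcal/mol, inside the class's margin of 0.3 kcal/mol; on this step the class's rule is the closer of the two. B3LYP-D3(BJ)/def2-SVP puts this step's electronic reaction energy too high: on the same geometries ωB97M-V/def2-TZVP gives -40.9 kcal/mol.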